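`C=[C:1]([CH:5]=O)[C:8](C)(C)[OH:4]`

Bonds to deal with: C5-O4 to make, C1-C5 and C8-O4 to break, in `C=[C:1]([CH:5]=O)[C:8](C)(C)[OH:4]>>C=[C:1]=[C:8](C)C.O=[CH:5][OH:4]`. The steps of one class all share one pattern of changing bonds between the same elements; in this step a carbon-oxygen bond forms, a carbon-carbon bond breaks, a carbon-oxygen bond breaks and a carbon-carbon single bond becomes a double bond; the members are steps that start from one molecule, taken from two public data sets and computed anew. In the steps of one class the same bonds change and the same ones share an atom; the members have at most 10 non-hydrogen atoms.

The starting material, `C=[C:1]([CH:5]=O)[C:8](C)(C)[OH:4]`, is a single small molecule built around C1. That carbon carries a methylene end through a double bond and has two neighbours through single bonds: C5, an aldehyde carbon with its hydrogen and its doubly bonded oxygen, and C8, a tertiary carbon with two methyl groups and the hydroxyl oxygen O4. Counted along the chain, O4 stands three bonds from C5. In the step the hydroxyl group leaves C8 for the aldehyde carbon, and the aldehyde carbon leaves C1. At the saddle point C1, C5, O4 and C8 make up a ring of four atoms. Two new molecules come away. One is the allene `C=[C:1]=[C:8](C)C`, where C8-C1 rises to a double bond and C1 now stands between two double bonds. The other is formic acid, `O=[CH:5][OH:4]`, where C5 bears the hydroxyl oxygen O4 in place of C1.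

Counted from the minimum at the reactant end of the path: electronic energies, gas phase, geometries from B3LYP-D3(BJ)/def2-SVP throughout. +0.2 kcal/mol: by so much this step's barrier moves from B3LYP/def2-SVP, 61.2 kcal/mol, to B3LYP-D3(BJ)/def2-SVP, 61.4 kcal/mol. Over 343 steps of the class, computed alike, that change has a median of -0.1 kcal/mol; its middle eight tenths run from -0.8 kcal/mol to +0.4 kcal/mol: this step lies inside that span. A small median move, -0.1 kcal/mol: the allowance is what to mind; what carries over to a next step computed alike is the barrier at B3LYP/def2-SVP plus the class's median, with an allowance of 0.7 kcal/mol, as an estimate of the barrier at B3LYP-D3(BJ)/def2-SVP: in the class itself that held for eight of ten or more of the steps. This step's own barriers, 61.2 kcal/mol at B3LYP/def2-SVP and 61.4 kcal/mol at B3LYP-D3(BJ)/def2-SVP, differ by 0.2 kcal/mol; with the median added the sum reads 61.1 kcal/mol and misses by 0.3 kcal/mol: within the allowance; for this one step adding the median widens the miss. The 343 steps counted include this step.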